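`O=[C:8]1[CH2:9][CH2:4][C@@H:1]1c1ccccn1`

On the four carbons that change, the groups are easy to list. C1 carries one hydrogen and a pyridine ring, joined through the ring carbon next to the pyridine nitrogen. C8 is the carbonyl carbon and carries its oxygen and no hydrogen. C9 and C4 are plain methylene carbons, with two hydrogens each and no other group. The molecule is `O=[C:8]1[CH2:9][CH2:4][C@@H:1]1c1ccccn1`, and its small ring runs C8, C9, C4, C1 and back to C8: four carbons, with the ketone as one ring member and the pyridine outside the ring. The pyridine-bearing C1 is thus joined directly to the carbonyl carbon, and C9 is joined to that carbon on the other side. C1 is also the one stereocentre of the molecule as drawn. The step as drawn is `O=[C:8]1[CH2:9][CH2:4][C@@H:1]1c1ccccn1>>O=[C:8]=[CH2:9].c1ccc([CH:1]=[CH2:4])nc1`. As drawn, from left to right, this step is a [2+2] cycloreversion of a cyclobutanone to a ketene and an alkene.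

Now the bonds, read from the labels. Two ring bonds break, and they stand opposite each other in the ring: C9-C4 and C1-C8. The other two ring bonds stay in place and change in order: C9-C8 rises to a double bond, and C4-C1 rises to a double bond. One molecule thereby becomes two. The piece holding C8, C9 and the oxygen leaves as the ketene `[CH2:9]=[C:8]=O`, in which C8 has one double bond to its oxygen and another to C9, and C9 is a methylene end. The piece holding C1 and C4 leaves as the alkene `[CH2:4]=[CH:1]c1ccccn1`, in which C4 is a methylene end and C1 still carries its hydrogen and the pyridine ring. The new double bond C4-C1 hangs directly on that ring. Every hydrogen stays on the carbon where it started, and the pyridine ring itself is drawn the same on both sides. C1 is no stereocentre in the alkene as drawn. The question for the path is where, between ring and separate fragments, the saddle point stands: how far have C9-C4 and C1-C8 come there?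

A bond's progress is the share made of its change in Wiberg bond order from end to end of the path; the energies, electronic, in the gas phase, at B3LYP-D3(BJ)/def2-SVP, count from the minimum at the reactant end of the path. 48.4 kcal/mol is the barrier, +19.7 kcal/mol the reaction energy. The saddle point in numbers: C9-C4 2.36 Å (bond order 0.36) and C1-C8 1.86 Å (bond order 0.50). The 32 steps of its class, computed alike, have a median of 52% for how far the two breaking bonds have come at the saddle point, and eight of ten lie between 49% and 56%; here it is 55% on the mean: this step lies at the upper edge of that span, within a point of its end. These steps split at their median reaction energy, +22.7 kcal/mol: the less uphill half has its saddle points at a median of 51%, the other half at 52%: within a point of each other: in this class the two halves do not part; this step is of the less uphill half. Its class beside two others computed alike, in the order of their median reaction energies; each gives that median and the median of how far the bonds have come at the saddle points: 1,461 steps of the kind a 1,3-dipolar cycloaddition of a nitrile oxide to an alkene: -34.6 kcal/mol, 26%; 342 steps of the kind a [2+2] cycloaddition of a ketene with a carbonyl compound to a beta-lactone: -30.7 kcal/mol, 34%; this step's own class, 32 steps: +22.7 kcal/mol, 52%. In 97 of every 100 steps of this step's class the bond that stands in C9-C4's place is further along at the saddle point than the one in C1-C8's, in 0 the other way round; in 3 the two are level or no call can be made; in this step C9-C4 is the further along. In this step's class the bonds have come within 4 points of the class's median in eight of ten or more of the steps: so much to allow for on a next step of the class. At the more reliable ωB97M-V/def2-TZVP the median reaction energy for the 1,3-dipolar cycloaddition of a nitrile oxide to an alkene would be about -45 kcal/mol in place of -34.6 kcal/mol.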